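`O=[N+]([O-])c1cc[c:4](-[c:5]2[n:2][o:9][c:3](=O)[o:7]2)cn1`

The drawing has a nitro group on a pyridine ring and a five-membered ring on the pyridine carbon C4: `O=[N+]([O-])c1cc[c:4](-[c:5]2[n:2][o:9][c:3](=O)[o:7]2)cn1>>O=[C:3]=[O:9].O=[N+]([O-])c1cc[c:4]([N:2]=[C:5]=[O:7])cn1`. The step drawn here, read from left to right, is a loss of carbon dioxide from a dioxazolone to an isocyanate (the Lossen type). On the left stands one molecule, the dioxazolone `O=[c:3]1[o:9][n:2][c:5](-[c:4]2ccc([N+](=O)[O-])nc2)[o:7]1`. On the right stand two, carbon dioxide `O=[C:3]=[O:9]` and the isocyanate `[O:7]=[C:5]=[N:2][c:4]1ccc([N+](=O)[O-])nc1`. The nitro group sits on the pyridine carbon next to the ring nitrogen, and that carbon is para to C4. One further ring carbon, bearing a hydrogen, separates C4 from the ring nitrogen. The dioxazolone ring is made of two carbons, two oxygens and one nitrogen. C5 is its carbon attached to the pyridine. C3 is its carbonyl carbon, with an unlabelled oxygen outside the ring. That oxygen and O9 are the two oxygens of the carbon dioxide on the right. Three bonds break. C4-C5 is the link between the two rings, while N2-O9 and C3-O7 lie inside the dioxazolone. These two ring cuts leave one piece of C3 and O9, and another of N2, C5 and O7. One bond forms: C4-N2, which puts the pyridine ring on the nitrogen. C5-O7 rises to a double bond in the isocyanate group. O9-C3 rises to a double bond in the carbon dioxide. In this class one molecule becomes two; the level is B3LYP-D3(BJ)/def2-SVP in the gas phase, for geometries and harmonic frequencies too; for both reaction energies the reactant side's energy is taken off the product side's: a difference between the separate, relaxed molecules of the two sides; free energies are for ideal gases at 298.15 K, each species at 1 atm. The correction of this step is -13.8 kcal/mol: its reaction energy is -44.2 kcal/mol in electronic energy and -58.0 kcal/mol in free energy. By itself the entropy term is -12.5 kcal/mol: each of the two products has translation and rotation of its own, where the one reactant had a single share; zero-point energy and thermal enthalpy make up the other -1.3 kcal/mol of the correction. Across all classes, over 8,144 computed steps in which one molecule becomes two (none larger than 24 non-hydrogen atoms), the corrections have their median at -15.1 kcal/mol; -17.1 kcal/mol to -13.3 kcal/mol holds four in five; where no class is known, take 15.1 kcal/mol off the electronic reaction energy and keep a margin of 2.0 kcal/mol. That margin comes from the steps counted, most of which lose a small molecule, and does not hold for every class: many steps that split a molecule take off about 18 kcal/mol. -14.1 kcal/mol is the median correction of 256 counted steps of this one class; four in five of them lie from -14.6 kcal/mol to -13.7 kcal/mol; this step lies inside that range. The class's rule gives a further step's reaction energy in free energy as its electronic reaction energy less 14.1 kcal/mol, give or take 0.5 kcal/mol, as far as that range reaches from the median; a margin here is on the correction alone, not on the reaction energy's own accuracy. On this step the coarser rule gives -59.3 kcal/mol against -58.0 kcal/mol computed: 1.3 kcal/mol apart, inside the coarser rule's margin of 2.0 kcal/mol. With the class's median instead, -44.2 kcal/mol less 14.1 kcal/mol makes -58.3 kcal/mol, 0.3 kcal/mol away from the computed -58.0 kcal/mol, inside the class's margin of 0.5 kcal/mol; here the class's rule comes nearer.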